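Which groups sit on the reacting atoms? You can read them off the reaction as drawn, `FC(F)(F)[c:9]1nc[cH:3][n:5][n:8]1.COC(=O)CC[C:6]#[CH:4]>>COC(=O)CC[c:6]1[c:9](C(F)(F)F)nc[cH:3][cH:4]1.[N:5]#[N:8]`: C9 of the ring carries a trifluoromethyl group, C3 a hydrogen, C4 of the alkyne a hydrogen, and C6 a two-carbon chain that ends in a methyl ester.

The step drawn here, read from left to right, is a Diels-Alder reaction of a triazine or pyridazine with an alkyne in which dinitrogen leaves in the same kinetic step. From the saddle point the path followed at this level leads down to the aromatic ring and dinitrogen and passes the bicyclic adduct's geometry without stopping at a minimum.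

What are the two molecules? The first is a six-membered ring with three nitrogen atoms, in which N5 and N8 are bonded to each other, and C9 and C3 stand opposite each other. The second is a terminal alkyne, with C6 and C4 joined by a triple bond.

Which bonds change? On the carbon side, C9-C6 forms and C3-C4 forms. On the nitrogen side, C9-N8 breaks and N5-C3 breaks, and these are the two bonds that tie N5 and N8 to the ring. The pair N5 and N8 leaves as dinitrogen, with a triple bond between the two atoms.

What is new in the product? You now have a six-membered pyridine ring, built from C9, C6, C4, C3 and the two unlabelled ring atoms of the triazine, and the former triple bond between C6 and C4 is one of its ring bonds. The trifluoromethyl group on C9 and the ester chain on C6 stand on neighbouring ring atoms, and C3 and C4 are neighbours bearing one hydrogen each.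

Both barriers are electronic energies in the gas phase, counted from the separated molecules, on geometries from B3LYP-D3(BJ)/def2-SVP. From B3LYP/def2-SVP to B3LYP-D3(BJ)/def2-SVP this step's barrier goes from 26.5 kcal/mol to 16.3 kcal/mol: by -10.2 kcal/mol. The class's own record, 296 steps computed alike: a median move of -10.0 kcal/mol, eight of ten from -11.9 kcal/mol to -8.5 kcal/mol: this step lies inside that span. For a next step computed alike, put the B3LYP-D3(BJ)/def2-SVP barrier at the B3LYP/def2-SVP barrier plus the class's median, allowance 1.9 kcal/mol: the sum lay that near in eight of ten or more of the steps counted. Left as they are, this step's two barriers are 10.2 kcal/mol apart; the median puts the sum at 16.5 kcal/mol, a distance of 0.2 kcal/mol: within the allowance. This step is itself among the 296 steps counted.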